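Look at what sits on the reacting atoms in `C[C:8]#[N+:7][CH2-:4].C/[CH:5]=[N:1]/c1ccc(F)cc1>>C[C:8]1=[N:7][CH2:4][N:1](c2ccc(F)cc2)[C@H:5]1C`. On C8 you find a methyl group, and C8 is triply bonded to N7, which carries the formal positive charge. N7 also holds C4, a methylene end with the formal negative charge. Now the other molecule: C5 bears a methyl group and one hydrogen and is doubly bonded to N1, and N1 bears a phenyl ring with fluorine para to the nitrogen.

What has to change? Compare the two sides of the drawing. C8-C5 forms, C4-N1 forms as well, C8-N7 drops to a double bond, and C5-N1 drops to a single bond. The product carries a five-membered ring. As drawn, from left to right, this step is a 1,3-dipolar cycloaddition of a nitrile ylide to an imine.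

Where do the structures come from? The saddle point and the minima on both sides were optimised at B3LYP-D3(BJ)/def2-SVP. The other two levels, B3LYP/6-31G(d) and ωB97M-V/def2-TZVP, are single points on those structures. That leaves you two questions for this one saddle point. What does going to another level do to the barrier? And how high is the barrier at each level?

Before any energy, you need the convention: what follows is electronic energy at B3LYP-D3(BJ)/def2-SVP in the gas phase, with each barrier counted from the separated molecules, wherever nothing else is named.

Take the shifts now, one level after the other. For the first single point, set against B3LYP-D3(BJ)/def2-SVP, B3LYP/6-31G(d)//B3LYP-D3(BJ)/def2-SVP raises the barrier, counted from the separated molecules, by 7.6 kcal/mol; both barriers are in electronic energy in the gas phase. For the second, set against B3LYP-D3(BJ)/def2-SVP, ωB97M-V/def2-TZVP//B3LYP-D3(BJ)/def2-SVP raises the barrier, counted from the separated molecules, by 2.8 kcal/mol; both barriers are in electronic energy in the gas phase.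

And the barriers themselves? Keeping the structures of the saddle point and of the minima on both sides as B3LYP-D3(BJ)/def2-SVP gave them, the barrier in electronic energy above the separated molecules in the gas phase is 0.0 kcal/mol at B3LYP-D3(BJ)/def2-SVP, 7.6 kcal/mol at B3LYP/6-31G(d) and 2.8 kcal/mol at ωB97M-V/def2-TZVP.

What happens if you start from the complex of the two partners? You then meet a barrier of 7.6 kcal/mol above the complex of the two partners, in electronic energy at B3LYP-D3(BJ)/def2-SVP in the gas phase. Counted from the complex of the two partners the barrier in electronic energy at B3LYP-D3(BJ)/def2-SVP in the gas phase is 7.6 kcal/mol higher than counted from the separated molecules. Keep basis-set superposition in mind: with a double-zeta basis, partners that sit close use each other's basis functions, so the complex and the saddle point both come out a few kcal/mol too low relative to the separated molecules.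

Now turn to the two ends of the step, and keep the same order of levels. The calculation puts them at a reaction energy of -65.3 kcal/mol between the separate, relaxed molecules of the two sides, in electronic energy at B3LYP-D3(BJ)/def2-SVP in the gas phase. Next comes a reaction energy of -57.5 kcal/mol between the separate, relaxed molecules of the two sides, in electronic energy at B3LYP/6-31G(d)//B3LYP-D3(BJ)/def2-SVP in the gas phase. Then you have a reaction energy of -69.6 kcal/mol between the separate, relaxed molecules of the two sides, in electronic energy at ωB97M-V/def2-TZVP//B3LYP-D3(BJ)/def2-SVP in the gas phase.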